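`COc1cccc([N@@+:3](C)([CH2:4][C:1]#[CH:9])[O-:5])c1>>COc1cccc([N:3](C)[O:5][CH:9]=[C:1]=[CH2:4])c1`

`C[N@+:3](c1ccco1)([CH2:4][C:1]#[CH:9])[O-:5]>>C[N:3](c1ccco1)[O:5][CH:9]=[C:1]=[CH2:4]`

Each of the two reactions drawn here, read from left to right, is a [2,3] shift of propargylamine N-oxides to O-allenyl hydroxylamines.

The reacting core is the same in the 3-methoxyphenyl member and the 2-furyl member. Each starting molecule is an amine oxide: N3 carries a formal positive charge, and O5, bonded to it, carries a formal negative charge. N3 also holds a methyl group and a propargyl chain. In that chain, C4 is a methylene carbon bonded to C1, and C1 is triple-bonded to the end carbon C9. In both reactions C9-O5 forms and C4-N3 breaks. C1-C4 rises to a double bond, while C9-C1 is drawn as a triple bond on the left and as a double bond on the right. The one group that differs is the ring attached directly to N3, an atom that loses a bond. The 3-methoxyphenyl member has a benzene ring there, with its methoxy group meta to N3. The 2-furyl member has a furan ring there, joined to N3 through the carbon next to the ring oxygen. Each product is a neutral allenyl hydroxylamine: N3 keeps its methyl group and its ring, O5 links N3 to C9, and C9, C1 and C4 make up an allene with a methylene end.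

Two barriers that lie 1.0 kcal/mol or less apart count as too close to call; the energies in both media rest on the geometries optimised in the gas phase; either member's barrier starts from the reactant at its lowest located minimum; the numbers compared are electronic energies at B3LYP-D3(BJ)/def2-SVP.

In the gas phase the calculation gives 12.3 kcal/mol for the 3-methoxyphenyl member and 10.8 kcal/mol for the 2-furyl member; the 2-furyl member's is the lower by 1.5 kcal/mol.

For the 3-methoxyphenyl member the barrier in a conductor-like polarizable continuum model of acetonitrile is 14.5 kcal/mol, for the 2-furyl member it is 13.5 kcal/mol; at 1.0 kcal/mol apart the two are too close to call.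

The barriers move by +2.2 kcal/mol for the 3-methoxyphenyl member and by +2.7 kcal/mol for the 2-furyl member between the gas phase and the conductor-like model of acetonitrile; the 2-furyl member's barrier less the 3-methoxyphenyl member's makes a gap of -1.5 kcal/mol before the change and of -1.0 kcal/mol after, a move of 0.5 kcal/mol.

Among 46 counted pairs that 36 reactions of the class form, the median size of a barrier's move is 2.7 kcal/mol, that of a gap's move 0.4 kcal/mol; 0.7 kcal/mol or less is the move of eight gaps in ten; taken over the 18 pairs whose gap is called in the gas phase: the same order in the conductor-like model of acetonitrile in 14, the other order in none, too close to call in 4; this pair is among those counted.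

Where a further pair of the class comes in, take the gap in the gas phase as the estimate of the gap in the conductor-like model of acetonitrile, usually to within 0.7 kcal/mol; a barrier by itself moves by 2.7 kcal/mol in the median, at least twice as far as a gap (0.4 kcal/mol); how true the continuum model is lies outside these numbers.

For this pair the gap's move is 0.5 kcal/mol: within the 0.7 kcal/mol that covers eight cases of ten; the order of the two is called in the gas phase and too close to call in the conductor-like model of acetonitrile.

How often such an estimate holds was counted on some computed cases of the class; for further cases it may hold less often.

On the same geometries the more reliable ωB97M-V/def2-TZVP gives gas-phase barriers of 22.2 kcal/mol for the 3-methoxyphenyl member and 21.1 kcal/mol for the 2-furyl member.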